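`C[Si](C)(C)[CH:9]=[N+:1]=[N-:6].C[C:3]1=[CH:4]C1`

Look at the ring of five atoms in which everything happens here: C9, N1, N6, C3 and C4. Three of them come from one molecule and two from the other. The three-atom piece is `C[Si](C)(C)[CH:9]=[N+:1]=[N-:6]`, where C9 carries a hydrogen and the trimethylsilyl group, N1 is drawn with a positive formal charge and N6 with a negative one. The two-atom piece is `C[C:3]1=[CH:4]C1`, a three-membered carbon ring whose double bond joins C3, the carbon with the methyl group, and C4, the carbon with a hydrogen.

What has to happen to reach `C[Si](C)(C)[C@@H:9]1[N:1]=[N:6][C@@:3]2(C)C[C@@H:4]12`? Read it off the drawings. C9-C4 forms and N6-C3 forms, and these are the two new bonds that close the ring. C9-N1 drops to a single bond. C4-C3 drops to a single bond and stays as the shared edge of the small ring and the new one. The formal charges on the two nitrogens are gone in the product, and a nitrogen-nitrogen double bond stands between N1 and N6.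

So you have questions to carry along the path. How many stages does the bond change take? Where on the path does the transition state lie? How high is the climb?

You need two conventions for that. On the energies, what follows is electronic energy at B3LYP-D3(BJ)/def2-SVP in the gas phase wherever nothing else is named, with each barrier counted from the complex of the two partners. On the bonds, bond orders are Wiberg bond orders in the IAO basis.

Take the stages at once: along the path the bonds change in one stage.

Now walk with me from the reactant end. Stop on the way up and look at the two gaps, from C9 to C4 and from N6 to C3: at 26% of the stretch of the path in which the bonds change the electronic energy at B3LYP-D3(BJ)/def2-SVP in the gas phase is 13.3 kcal/mol above the complex of the two partners, with C9-C4 at 2.38 Å (bond order 0.22), N6-C3 at 2.38 Å (0.18).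

Where is the top? The transition state lies at 32% of the stretch of the path in which the bonds change. And how does that count as a position? Judged by how far the bond changes have come, the transition state is early.

How high is it, then? For the climb the calculation finds a 13.9 kcal/mol barrier in electronic energy above the complex of the two partners at B3LYP-D3(BJ)/def2-SVP in the gas phase. On the same geometries a second method returns a 16.4 kcal/mol barrier in electronic energy above the complex of the two partners at ωB97M-V/def2-TZVP//B3LYP-D3(BJ)/def2-SVP in the gas phase.

Now cross over to the product side. Keep your eye on the same two contacts, and on where the energy stands against the starting complex. Stop once again on this side: at 77% of the stretch of the path in which the bonds change the electronic energy at B3LYP-D3(BJ)/def2-SVP in the gas phase is 18.1 kcal/mol below the complex of the two partners, with C9-C4 at 1.74 Å (bond order 0.89), N6-C3 at 1.88 Å (0.74).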